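Start with the groups on the reacting atoms, in the reaction as drawn: `C/[N+:6]([CH2-:9])=[CH:3]/C#N.CO/[CH:7]=[CH:4]/C>>CO[C@@H:7]1[CH2:9][N:6](C)[C@H:3](C#N)[C@H:4]1C`. As drawn, from left to right, this step is a 1,3-dipolar cycloaddition of an azomethine ylide to an alkene.

The ylide, `[CH2-:9]/[N+:6](C)=[CH:3]\C#N`, has three atoms in its reacting stretch: C9, N6 and C3. N6 sits in the middle, carries the formal positive charge and a methyl group, and has a double bond to C3. C3 bears one hydrogen and the cyano group. C9, at the other end, is a methylene carbon with two hydrogens and the formal negative charge. The alkene, `C/[CH:4]=[CH:7]/OC`, has its double bond between C4 and C7. C7 bears one hydrogen and the methoxy group, joined through its oxygen; C4 bears one hydrogen and a methyl group.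

Two bonds form. C3-C4 joins the cyano-bearing end of the ylide to the methyl-bearing alkene carbon, and C9-C7 joins the methylene end to the methoxy-bearing carbon. C4-C7 drops to a single bond. The nitrogen-carbon double bond of the ylide becomes a single bond. The product, `CO[C@@H:7]1[CH2:9][N:6](C)[C@H:3](C#N)[C@H:4]1C`, holds a new five-membered ring with one nitrogen, which is now neutral, and has three stereocentres, at C3, C4 and C7.

Measured from the separated molecules, the two barriers share one level, B3LYP-D3(BJ)/def2-SVP, which also gave geometries and harmonic frequencies; each gas counts as ideal, 1 atm, 298.15 K; in this class two molecules meet at the saddle point. To the electronic barrier are added the changes in zero-point energy and thermal enthalpy and the entropy term, which is minus the temperature times the change in entropy. In electronic energy the barrier is 4.7 kcal/mol, in free energy 19.6 kcal/mol: this step's correction comes to +14.9 kcal/mol. At the saddle point the two partners travel and tumble as one body; the free motion that is lost shows in the entropy term, +14.0 kcal/mol by itself. Over 62 counted steps of the class: a median correction of +14.4 kcal/mol, +13.5 kcal/mol to +15.2 kcal/mol for four in five; this step's correction lies inside that range. A margin of 0.9 kcal/mol around the electronic barrier plus 14.4 kcal/mol took in at least four in five of these steps: keep it for a further step. Tried on this step: 4.7 kcal/mol and 14.4 kcal/mol add up to 19.1 kcal/mol; the calculation gives 19.6 kcal/mol: 0.5 kcal/mol off, inside the margin. The path computed for this step runs through the endo saddle point. Endo and exo go by the alkene's methyl group here, and not by its ether group.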